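What do people mean by "the barrier" for `CC[N:9]=[N+:7]=[N-:4].COB(OC)/[CH:1]=[CH:2]/C>>CC[N:9]1[N:7]=[N:4][C@H:2](C)[C@H:1]1B(OC)OC`, and which number should I quote?

Let us start with the bonds. Two new bonds have to form, N9-C1 and N4-C2. N9 is the azide nitrogen that carries the ethyl group, and N4 is the terminal nitrogen of the azide. C1 is the alkene carbon that carries boron, and C2 is the alkene carbon that carries the methyl group. C1-C2 drops to a single bond, and N9-N7 drops to a single bond. N9, N7, N4, C2 and C1 make up a ring of five atoms in the product.

The step drawn here, read from left to right, is a 1,3-dipolar cycloaddition of an azide to an alkene.

Your question splits into three smaller ones. How high is the saddle point? In which kind of energy is its height counted? From which starting point?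

Let us fix a convention before any figure: unless something else is named, an energy here is an electronic energy at ωB97M-V/def2-TZVP on geometries from B3LYP-D3(BJ)/def2-SVP in the gas phase and a barrier is counted from the separated molecules. The saddle point carries a 19.4 kcal/mol barrier at ωB97M-V/def2-TZVP//B3LYP-D3(BJ)/def2-SVP in the gas phase, in electronic energy, above the separated molecules.

Now walk through the kinds of energy one at a time, keeping the same saddle point and the same separated molecules in view. Zero-point energy enters next, and the step has a 20.8 kcal/mol barrier at ωB97M-V/def2-TZVP//B3LYP-D3(BJ)/def2-SVP in the gas phase, in electronic energy with zero-point energy, above the separated molecules. Enthalpy comes then, with a 20.0 kcal/mol barrier at ωB97M-V/def2-TZVP//B3LYP-D3(BJ)/def2-SVP in the gas phase, in enthalpy, above the separated molecules.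

The next quantity is the one that enters a rate constant, the difference between the transition state and the starting species, each in its standard state. For this saddle point the calculation arrives at a 35.0 kcal/mol barrier at ωB97M-V/def2-TZVP//B3LYP-D3(BJ)/def2-SVP in the gas phase, in free energy (harmonic, 1 atm), above the separated molecules. The low modes are a choice of their own, and the treatment after Grimme brings a 35.1 kcal/mol barrier at ωB97M-V/def2-TZVP//B3LYP-D3(BJ)/def2-SVP in the gas phase, in free energy (low modes after Grimme, 1 atm), above the separated molecules. The standard state is a further choice. The molar standard state gives a 33.1 kcal/mol barrier at ωB97M-V/def2-TZVP//B3LYP-D3(BJ)/def2-SVP in the gas phase, in free energy (harmonic, 1 M), above the separated molecules. With the Grimme treatment, that standard state gives a 33.2 kcal/mol barrier at ωB97M-V/def2-TZVP//B3LYP-D3(BJ)/def2-SVP in the gas phase, in free energy (low modes after Grimme, 1 M), above the separated molecules. Each of these numbers belongs to one and the same saddle point.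

Then there is the zero of the count. Until now it has been the two separated molecules. The two partners also form a complex at the reactant end of the path, and that minimum is a starting point of its own. How high is the saddle point above it? In electronic energy the answer is a 23.9 kcal/mol barrier at ωB97M-V/def2-TZVP//B3LYP-D3(BJ)/def2-SVP in the gas phase, in electronic energy, above the complex of the two partners. For free energy, the same zero gives a 25.9 kcal/mol barrier at ωB97M-V/def2-TZVP//B3LYP-D3(BJ)/def2-SVP in the gas phase, in free energy (low modes after Grimme, 1 atm), above the complex of the two partners. Whichever number you quote, quote its kind of energy and its zero with it.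

Where does the step lead? The step has a reaction energy of -20.4 kcal/mol at B3LYP-D3(BJ)/def2-SVP in the gas phase, in electronic energy, between the minima at the two ends of the path. It also has a reaction energy of -25.7 kcal/mol at ωB97M-V/def2-TZVP//B3LYP-D3(BJ)/def2-SVP in the gas phase, in electronic energy, between the minima at the two ends of the path.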